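Handed `C=[C:2]([O:6]C)[C:9]1(C)C[O:1]1>>C=[C:2]1[O:1]C[C:9]1(C)[O:6]C`, the forecaster pictured two bonds swapping ends on adjacent carbons in one motion. As drawn, C9 belongs to a three-membered ring with O1 and a methylene carbon and also carries a methyl group, while C2 bears the methoxy oxygen O6 and a terminal methylene. C9-O1 breaks and C2-O6 breaks; C2-O1 forms and C9-O6 forms, so a four-membered ring closes that holds C2, O1, the methylene carbon and C9. The methoxy group ends up on C9, and the terminal methylene stays on C2.

The forecaster reasoned that the energy released on opening the three-membered ring would be largely spent again in closing the four-membered one. It reasoned that an enol ether on both sides should leave the step close to thermoneutral. A step so balanced should have a central transition state.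

The forecaster argued that the barrier would come from both carbons having to pass through a partly pentacoordinate arrangement, a mistake for the vinylic C2, which would be at most tetracoordinate. Some relief was expected from the methoxy and methylene groups on C2, in the mistaken belief that they would delocalize positive charge as O6 left, though the methoxy is itself the leaving group. The tertiary C9 should tolerate partial positive charge as O1 left. The forecaster concluded with a single figure for the barrier.

For the lengths, the forecaster reasoned that C9-O1 was already polarized and should stretch further at the transition state than C2-O6. It thought of C2-O6 as an ordinary bond of the enol ether and as the stiffer of the two. The forecaster guessed a length for each.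

At the transition state the reacting atoms C2, C9, O1 and O6 form a ring of four atoms. The optimised structures give the breaking bond to the ring oxygen as C9-O1 at 1.42 Å at the reactant end of the path and C9-O1 at 2.05 Å at the transition state. The forecast of 2.02 Å for C9-O1 is 0.03 Å shorter than the calculated value and counts as a hit. The bond to the methoxy oxygen appears as C2-O6 at 1.37 Å at the reactant end of the path and C2-O6 at 1.88 Å at the transition state. The forecast of 1.88 Å for C2-O6 is exactly the calculated value and counts as a hit. The forming bonds have C9-O6 at 1.72 Å and C2-O1 at 2.29 Å. The same two bonds then come to C9-O6 at 1.40 Å at the product end of the path and C2-O1 at 1.38 Å.

The next question is how far each bond has come, and here by bond order is meant the Wiberg bond order in the IAO basis, by charge the IAO charge, at B3LYP-D3(BJ)/def2-SVP. Of the two breaking bonds, C9-O1 stands at 78% of its change in bond order at the transition state, and C2-O6 stands at 61% of its change in bond order. Of the two forming bonds, C9-O6 stands at 54% of its change in bond order, and C2-O1 stands at 19% of its change in bond order. On average the four forming and breaking bonds stand at 53% of their change in bond order. As for the position of the saddle point on the path, the blind forecast that the transition state would be central holds: the saddle point is central.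

The bonds can now be set side by side. Along the path the bonds change in one stage, with a synchronicity of 0.78 at the transition state. Along the path C2-O1 lags behind C9-O1, and along the path C9-O6 changes before C2-O1. The bond order of C9-O6 at the transition state, 0.54, is larger than that of C2-O1, 0.22, and the bond order of C2-O6 at the transition state, 0.42, is larger than that of C9-O1, 0.21. The ring oxygen carries a charge of -0.40 e on O1 at the reactant end of the path and a charge of -0.62 e on O1 at the transition state.

Energy comes last in this account, and energies are given in electronic energy at ωB97M-V/def2-TZVP//B3LYP-D3(BJ)/def2-SVP in the gas phase, unless something else is named, and a barrier is counted from the minimum at the reactant end of the path. The exchange of partners comes with a reaction energy of -5.3 kcal/mol in electronic energy between the minima at the two ends of the path at ωB97M-V/def2-TZVP//B3LYP-D3(BJ)/def2-SVP in the gas phase. At this level the step is more downhill than the forecaster's guess of close to thermoneutral. As to the climb itself, on the geometries optimised at B3LYP-D3(BJ)/def2-SVP, the saddle point's and those of the minima on both sides, the barrier in electronic energy above the minimum at the reactant end of the path in the gas phase comes to 87.3 kcal/mol at B3LYP-D3(BJ)/def2-SVP, 97.3 kcal/mol at M06-2X/def2-TZVP and 90.2 kcal/mol at ωB97M-V/def2-TZVP. The blind forecast of 43.0 kcal/mol for the barrier in electronic energy above the minimum at the reactant end of the path at ωB97M-V/def2-TZVP//B3LYP-D3(BJ)/def2-SVP in the gas phase lies 47.2 kcal/mol under the calculated value.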